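`[C:5]([CH2:3]/C(=N/c1ccccn1)C)([NH:2][c:1]1sc(-c2ccc(N)cc2)n[n:4]1)=[O:6]`

Rings first: a pyridine ring sits on an imine nitrogen, a thiadiazole ring carries an aminophenyl ring at one carbon and amide N2 at C1, and a short chain from the imine carbon through methylene C3 to carbonyl C5 ties the two halves together.

`[C:5]([CH2:3]/C(=N/c1ccccn1)C)([NH:2][c:1]1sc(-c2ccc(N)cc2)n[n:4]1)=[O:6]`

The step is a rotation around the carbon-nitrogen bond in an N-aryl amide. The moving part is C5-N2, the bond from the carbonyl carbon to the nitrogen that holds H2 and the thiadiazole ring. The neural network potential OrbMol v2 supplied the geometries and energies.

The forecaster had the kind of step, the drawing and a short note on the start, and no number. The forecaster reasoned that turning C5-N2 would break the overlap between the nitrogen lone pair and the carbonyl, and that the electron-poor ring at C1 already drew on that lone pair, which pointed to a lower intrinsic barrier than in a simple alkyl amide. The start looked like the usual trans amide, with C1 beside O6 and H2 toward the methylene side, helped by a close contact between the ring sulfur and O6 and perhaps by H2 reaching the imine nitrogen in a hydrogen-bonded ring. Both effects would be lost on rotation, which pushed the barrier up when counted from this minimum. The end, a cis amide with H2 beside O6 and the ring pressed against C3, seemed to carry steric strain, a lost sulfur contact, perhaps a little ring twist and poorer dipole alignment, all of which placed it above the start. At the saddle point the forecaster pictured N2 pyramidalising and its lone pair leaving the carbonyl, which would stretch the axis, though only moderately, as the ring kept the nitrogen somewhat conjugated.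

Now the calculation. Values are gas-phase electronic energy, counted from the starting form, except where stated. The path has a climb of 18.1 kcal/mol in electronic energy to the saddle point. The barrier is that of a single initial conformer. The vibrational treatment gives 17.6 kcal/mol as the free energy of activation at 298 K and one atmosphere (low modes after Grimme). The final form faces a return barrier of 13.6 kcal/mol in electronic energy. The step ends 4.5 kcal/mol above its start in electronic energy. In free energy at 298 K the end lies at 5.4 kcal/mol against the start.

On to the geometry. The side of O6 is held by C1 in the starting form and by H2 in the final form. The dihedral angle O6-C5-N2-C1 runs from about 0° through -61° at the top of the barrier to about 170°. The torsion angle O6-C5-N2-H2 reads 66° at the top of the barrier, against about 180° in the starting form and about 10° in the final form. At the top of the barrier C1 and H2 straddle the carbonyl plane and lean toward O6. C5-N2 goes from 1.37 Å in the starting form to 1.46 Å at the top of the barrier and to 1.38 Å in the final form. C5-O6 stands at 1.20 Å at the top of the barrier, against 1.21 Å in the starting form and 1.21 Å in the final form. The angle sum at N2 reads about 340° at the top of the barrier, against 360° in the starting form and 357° in the final form. Just one of the two paths over the top was computed. C3-C5 turns as well on the way, and a turn about N2-C1 comes with the motion. At the top of the barrier the twist about N2-C1 (zero when flat) comes to about 40°; it is about 0° in the starting form and about 45° in the final form. OrbMol v2 was built to copy ωB97M-V/def2-TZVPD.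

Scoring the forecast now. For the barrier in electronic energy the forecast stood at 17.0 kcal/mol, 1.1 kcal/mol too low. The guess for the end minus the start in electronic energy, 6.0 kcal/mol, proved 1.5 kcal/mol too high. The guess for the axis at the saddle point, 1.44 Å, lay 0.02 Å too short.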